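In the step `COC[C:9](=[C:6]=[O:3])[C:7](C)=[O:4].C[C:10]#[C:2]C>>COC[c:9]1[c:6](=[O:3])[c:2](C)[c:10](C)[o:4][c:7]1C`, C6 is a ketene carbon that carries O3 and is bonded to C9. C9 bears a methoxymethyl group and the acetyl carbon C7, whose oxygen is O4. The alkyne `C[C:10]#[C:2]C` has one methyl group on C2 and one on C10. The step drawn here, read from left to right, is a [4+2] cycloaddition of an alpha-oxoketene with an alkyne to a 4H-pyran-4-one. Two bonds form, O4-C10 and C6-C2. The drawn product `COC[c:9]1[c:7](C)[o:4][c:10](C)[c:2](C)[c:6]1=[O:3]` contains a six-membered ring with one ring oxygen. O3 stays on C6 as the exocyclic carbonyl oxygen, and the methoxymethyl group stays on C9.

The forecaster reasoned that the ketene carbon C6 was strongly electrophilic and the acetyl oxygen O4 only a weak nucleophile. C6-C2 should therefore develop first, while the O4-C10 distance should still be long at the transition state. The forecaster reasoned that a neutral alpha-oxoketene and an alkyne lacking a strong donor would give no discrete zwitterionic intermediate, and it expected one transition state and a single stage. The forecaster judged an alkyne a poorer partner than an alkene, and it expected a moderate to high barrier. The forecaster thought that a clearly downhill step would pull the transition state earlier, but that strong asynchrony and the need for substantial C6-C2 bonding would put it central.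

Energies are given in electronic energy at B3LYP-D3(BJ)/def2-SVP in the gas phase, unless something else is named, and a barrier is counted from the complex of the two partners. Bond orders are Wiberg bond orders in the IAO basis.

Where does the transition state lie? The transition state lies at 34% of the stretch of the path in which the bonds change. The blind forecast that the transition state would be central does not hold: the two forming bonds have made 26% of their change in bond order at the transition state, on average: by that measure (under 40% early, over 60% late) it is early; where it lies on the way, in per cent of the stretch, is another measure.

How high is the saddle point? The calculation places it at a barrier of 26.0 kcal/mol in electronic energy above the complex of the two partners at ωB97M-V/def2-TZVP//B3LYP-D3(BJ)/def2-SVP in the gas phase. Along the path itself, the climb is a barrier of 20.5 kcal/mol in electronic energy above the complex of the two partners at B3LYP-D3(BJ)/def2-SVP in the gas phase. The blind forecast of 26.0 kcal/mol for the barrier in electronic energy above the complex of the two partners at B3LYP-D3(BJ)/def2-SVP in the gas phase lies 5.5 kcal/mol over the calculated value.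

For C6-C2 and O4-C10 on the far side of the saddle point, 49% into the stretch of the path in which the bonds change, the electronic energy at B3LYP-D3(BJ)/def2-SVP in the gas phase stands at 18.3 kcal/mol above the complex of the two partners; O4-C10 is 2.24 Å long (bond order 0.25), C6-C2 is 1.68 Å long (0.70).

Do C6-C2 and O4-C10 change together or one after the other? The blind forecast that C6-C2 would change before O4-C10 along the path holds: along the path O4-C10 lags behind C6-C2. In terms of progress, C6-C2 is half changed at 38% of the stretch of the path in which the bonds change, and O4-C10 is half changed at 67% of that stretch. Regarding the form of the path, the blind forecast that the path would run in one stage holds: the path has a single stage.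

On O4-C10 and C6-C2 again, 99% into the stretch of the path in which the bonds change, the electronic energy at B3LYP-D3(BJ)/def2-SVP in the gas phase stands at 22.2 kcal/mol below the complex of the two partners; O4-C10 is 1.46 Å long (bond order 0.98), C6-C2 is 1.49 Å long (1.01). The point at 99% of that stretch is not the path's end: its energy stands 34.0 kcal/mol above the minimum at the product end of the path. The step has a reaction energy in electronic energy between the minima at the two ends of the path at B3LYP-D3(BJ)/def2-SVP in the gas phase that comes to -56.2 kcal/mol.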